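Question: what does the step `C([CH2:9][Br:3])CC[N:5](C[C@@H]1Cc2ccccc2CC1)CCCNC1NCCCN=1>>[Br-:3].c12CC[C@@H](Cc2cccc1)C[N+:5]1([CH2:9]CCC1)CCCNC1=NCCCN1` ask of its bonds, and how high is its barrier?

N5 is an amine nitrogen carrying three carbon groups: a methylene group on a fused bicyclic carbon framework, a three-carbon chain and a four-carbon chain. The three-carbon chain ends in a nitrogen attached to a six-membered ring with two ring nitrogens. C9 is the methylene end of the four-carbon chain and bears Br3. N5 and C9 belong to one molecule, with three further carbons between them. In kind, the step is a cyclisation in which an amine displaces bromide from its own chain. C9-N5 forms and Br3-C9 breaks. In the product N5 bears four carbons and bromide stands apart as an anion. The product holds a new five-membered ring.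

How long are the two bonds at the transition state, beside their lengths on the two sides? The computation yields Br3-C9 of length 1.96 Å at the start of the path. The forming and breaking bonds measure 2.08 Å for C9-N5 and 2.49 Å for Br3-C9 at the saddle point. For the new bond, the optimised structure has C9-N5 measuring 1.53 Å at the product end.

Here the Wiberg bond orders are those of GFN2-xTB. What bond order does each bond have at the transition state? The two bonds carry a C9-N5 bond order of 0.31 at the transition state and a Br3-C9 bond order of 0.56.

What is the barrier, and where does the step end? OrbMol v2 (a neural network potential) gave both geometries and energies. For the energies, the zero is the minimum at the start of the path, in gas-phase free energy (1 atm, 298 K, Grimme's treatment of low modes), if nothing else is said. This ring closure has a barrier of 25.2 kcal/mol. Its two sides are separated by a -0.7 kcal/mol reaction energy from one end of the path to the other, with the products still together as an ion pair. The path was traced from a single starting conformer. The potential approximates ωB97M-V with def2-TZVPD.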